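`C[N-:7][N+:1]#[C:4]C(F)(F)F.C/[CH:9]=[CH:2]/C`

Both reactions start from the same chain, `C[N-:7][N+:1]#[C:4]C(F)(F)F`: N7 carries a methyl group and a formal negative charge, N1 carries a formal positive charge, and C4 carries the trifluoromethyl group. The partner is an alkene in which C9 is doubly bonded to C2. C2 bears a methyl group in both `C/[CH:9]=[CH:2]/C` and `C/[CH:2]=[CH:9]/OC`, while C9 bears a methyl group in the methyl member and a methoxy group in the methoxy member. C4-C9 and N7-C2 form, and a ring of five atoms closes. The one change sits directly on C9, an atom that gains a bond.

What should the swap of methyl for methoxy at C9 do? The forecaster reasoned that the trifluoromethyl group would make C4 the electrophilic end of the chain. It expected the methoxy group to raise the donor level of the alkene beyond that of a methyl group, which should lower the barrier. The forecaster reasoned that C9 would be the less nucleophilic alkene carbon, and that pairing it with C4 would waste part of that advantage. The forecaster concluded that the methoxy member would have the lower barrier by a gap that the mismatch would trim.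

What follows is electronic energy at ωB97M-V/def2-TZVP on geometries from B3LYP-D3(BJ)/def2-SVP in the gas phase wherever nothing else is named, with each barrier counted from the separated molecules. The blind forecast that the methoxy member would have the lower barrier does not hold: the barrier in electronic energy above the separated molecules at ωB97M-V/def2-TZVP//B3LYP-D3(BJ)/def2-SVP in the gas phase for the methoxy member, 8.8 kcal/mol, is higher than that for the methyl member, 7.3 kcal/mol. On the size of the gap, the blind forecast of 1.5 kcal/mol for the gap by which the methoxy member would lie below the other, both barriers taken in electronic energy above the separated molecules at ωB97M-V/def2-TZVP//B3LYP-D3(BJ)/def2-SVP in the gas phase, came out 3.0 kcal/mol too large.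

Going from the methyl member to the methoxy member, the barrier in electronic energy above the separated molecules at ωB97M-V/def2-TZVP//B3LYP-D3(BJ)/def2-SVP in the gas phase of the methoxy member lies 1.5 kcal/mol above that of the methyl member.

What do the two transition states look like? The varied group stands on C9. The bond to ask about next is C4-C9, and C4-C9 at the transition state of the methoxy member, 2.41 Å, is longer than that bond at the transition state of the methyl member, 2.24 Å. The other forming bond is N7-C2, and N7-C2 at the transition state of the methoxy member, 2.34 Å, is shorter than that bond at the transition state of the methyl member, 2.62 Å.

How far have these two bonds come? The bond orders are of Wiberg's kind, in the IAO basis, at B3LYP-D3(BJ)/def2-SVP. The mean share of their change in bond order that the two forming bonds have made at the transition state of the methyl member, 21%, and that at the transition state of the methoxy member, 23%, are about the same. Where, then, do the two saddle points stand on the path? The transition state is early in both members.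

How evenly do the two bonds change? In the calculation, the synchronicity at the transition state of the methyl member, 0.75, is smaller than that at the transition state of the methoxy member, 0.98. Within the methoxy member, N7-C2 and C4-C9 are about equally far along at the transition state of the methoxy member.

Where does the step end? It ends in the closed ring, `C[C@@H]1C(C(F)(F)F)=NN(C)[C@H]1C` for the methyl member and `CO[C@@H]1C(C(F)(F)F)=NN(C)[C@H]1C` for the methoxy member, and the reaction energy in electronic energy between the separate, relaxed molecules of the two sides at ωB97M-V/def2-TZVP//B3LYP-D3(BJ)/def2-SVP in the gas phase for the methoxy member, -70.8 kcal/mol, is higher than that for the methyl member, -75.4 kcal/mol.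

A second pair of barrier values comes with the geometries themselves: the barrier in electronic energy above the separated molecules at B3LYP-D3(BJ)/def2-SVP in the gas phase for the methoxy member, 3.6 kcal/mol, is higher than that for the methyl member, 2.1 kcal/mol.

How does the barrier stand beside the N7-C2 distance at the transition state?

In this pair the lower barrier in electronic energy above the separated molecules at ωB97M-V/def2-TZVP//B3LYP-D3(BJ)/def2-SVP in the gas phase goes with the longer N7-C2 distance at the transition state.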